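Which bonds are gone and which are new, and between which labelled atoms, in the step `C[C:2]1=[C:6](c2ccc(Br)cc2)[CH2:9][C:7](=[O:4])[CH2:8]1>>C[C:2]([C:6](c1ccc(Br)cc1)=[CH2:9])=[CH2:8].[C-:7]#[O+:4]`?

A methyl group sits on C2 and a para-bromophenyl group on C6, and these two carbons share the ring's double bond, C6-C2. C8 and C9 are methylene carbons with two hydrogens each, and the carbonyl carbon C7 stands between them, double-bonded to its oxygen O4.

The step drawn here, read from left to right, is a cheletropic loss of carbon monoxide from a cyclic ketone to a diene.

The reactant `C[C:2]1=[C:6](c2ccc(Br)cc2)[CH2:9][C:7](=[O:4])[CH2:8]1` is a five-membered cyclic ketone with one carbon-carbon double bond in its ring. Two molecules stand on the product side. One is `C=C(C)C(=C)c1ccc(Br)cc1`, an open-chain diene with two terminal methylene groups. The other is `[C-:7]#[O+:4]`, carbon monoxide, drawn with a triple bond, a formal negative charge on C7 and a formal positive charge on O4.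

Two bonds break: C9-C7 and C8-C7. With both gone, C7 is bonded to O4 alone, and the ring is open. No bond forms between atoms that are unbonded on the reactant side. C7-O4 rises to a triple bond. C9-C6 rises to a double bond. C2-C8 also rises to a double bond. C6-C2 drops to a single bond. The four carbons C8, C2, C6 and C9 make up the chain of the diene, with C8 and C9 as its termini.

The level is B3LYP-D3(BJ)/def2-SVP in the gas phase, for geometries and harmonic frequencies too; the two reaction energies told here are taken between the separate, relaxed molecules of the two sides, as the product side's energy less the reactant side's; throughout this class one molecule becomes two. A correction of -3.7 kcal/mol leads from this step's reaction energy of 32.6 kcal/mol in electronic energy to 28.9 kcal/mol with zero-point energy. Zero-point energy is what vibrations hold even at absolute zero; where one molecule splits, some of its vibrations turn into translation and rotation of the two parts, which takes from the product side's zero-point energy. Class aside, over 8,144 computed steps in which one molecule becomes two, none larger than 24 non-hydrogen atoms, -3.8 kcal/mol is the median correction, and from -5.0 kcal/mol to -2.4 kcal/mol lie four in five; for a step whose class is not counted, that gives: electronic reaction energy less 3.8 kcal/mol, margin 1.4 kcal/mol. Within the class, over 454 counted steps, the correction has its median at -4.1 kcal/mol; -4.3 kcal/mol to -3.8 kcal/mol holds four of five; this step's own correction lies over that range. The class's rule gives a further step's reaction energy with zero-point energy as its electronic reaction energy less 4.1 kcal/mol, give or take 0.3 kcal/mol, as far as that range reaches from the median; neither margin says how accurate a reaction energy is at this level: each measures the spread of the correction. Here the rule by the count of molecules yields 28.8 kcal/mol and the calculation 28.9 kcal/mol: a gap of 0.1 kcal/mol, inside that rule's margin of 1.4 kcal/mol. The class's rule on this step: 32.6 kcal/mol less 4.1 kcal/mol gives 28.5 kcal/mol, 0.4 kcal/mol from the computed 28.9 kcal/mol, outside the class's margin of 0.3 kcal/mol; of the two the rule by the count of molecules lands nearer. On the same geometries the more reliable ωB97M-V/def2-TZVP gives this step an electronic reaction energy of +26.6 kcal/mol.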